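`C[C@@H:7]1[CH2:2][C:5](Br)=[N:8]1>>C/[CH:7]=[N:8]/[C:5](Br)=[CH2:2]`

`C[C@@H:7]1[CH2:2][C:5](CC#N)=[N:8]1>>C/[CH:7]=[N:8]/[C:5](CC#N)=[CH2:2]`

Taken from left to right as drawn, each of the two reactions is a four-electron ring opening of a 1-azetine.

The single change between the two structures is the group on C5: a bromine atom in the bromo member, a cyanomethyl group in the cyanomethyl member. On the left-hand side of each reaction stands a four-membered ring of C2, C5, N8 and C7, with a double bond between C5 and N8 and a methyl group on C7. On the right-hand side stands an open chain running C2, C5, N8, C7. C2-C7 breaks, and the ring is gone. C2-C5 rises to a double bond, N8-C7 rises to a double bond, and C5-N8 drops to a single bond. On both sides the changed group stands directly on C5, an atom whose bonds change: the bromine by its own bond to C5, the cyanomethyl group by its methylene carbon.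

The four numbers rest on the structures optimised in the gas phase; right-hand side less left-hand side, taken between the reactant and the product, each at its lowest located minimum: that is either member's reaction energy; reaction energies are ranked with their signs, the more negative being the lower, and not ranked at 1.0 kcal/mol or less apart; only the medium changes; the reaction energies stay electronic and at B3LYP-D3(BJ)/def2-SVP. In the gas phase the reaction energy of the bromo member is -8.7 kcal/mol and that of the cyanomethyl member -7.5 kcal/mol; the difference comes to 1.2 kcal/mol, and the lower value belongs to the bromo member. In a conductor-like polarizable continuum model of toluene, -8.1 kcal/mol is computed as the reaction energy of the bromo member, -7.0 kcal/mol as that of the cyanomethyl member; the two differ by 1.1 kcal/mol, with the bromo member the lower. The cyanomethyl member's reaction energy less the bromo member's equals the energy of an exchange on paper, in which the cyanomethyl member's reaction runs forwards and the bromo member's backwards. On going from the gas phase to the conductor-like model of toluene the reaction energy of the bromo member shifts by +0.6 kcal/mol, the one of the cyanomethyl member by +0.5 kcal/mol; the difference was +1.2 kcal/mol and becomes +1.1 kcal/mol: a change of 0.1 kcal/mol. The count for this class covers 313 pairs built from 264 reactions: by size, reaction energies shift by 0.5 kcal/mol in the median and differences change by 0.2 kcal/mol; eight in ten differences change by no more than 0.5 kcal/mol; for the 232 pairs that can be ranked in the gas phase, the ranking in the conductor-like model of toluene is the same in 225, reversed in none and too close to call in 7; this pair is one of the pairs counted for the class. Given a further pair from this class, carry the difference in the gas phase over unchanged; eight times out of ten the difference in the conductor-like model of toluene lies within 0.5 kcal/mol of that; in 225 of the 232 ranked pairs the lower member stays the same; a difference changes by 0.2 kcal/mol in the median, a reaction energy on its own shifts by 0.5 kcal/mol: at least twice as much; whether the continuum model is right in itself, these counts do not say. Carried over unchanged, this pair's difference would be off by 0.1 kcal/mol, within the 0.5 kcal/mol allowed; in the gas phase as in the conductor-like model of toluene, the lower reaction energy belongs to the bromo member.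

How often such an estimate holds was counted on some computed cases of the class; for further cases it may hold less often.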